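Start with the drawing: `[CH:5]#[N+:3][NH-:4].c1coc([C:7]#[CH:9])n1>>c1coc(-[c:7]2[nH:4][n:3][cH:5][cH:9]2)n1`. C7 carries the oxazole ring, attached through the ring carbon between oxygen and nitrogen, and C9 is the alkyne end with a hydrogen on it. On the other molecule, C5 bears a hydrogen, N3 is the central atom with the formal plus charge, and N4 bears a hydrogen and the formal minus charge. As drawn, from left to right, this step is a 1,3-dipolar cycloaddition of a nitrile imine to an alkyne. Two bonds form, C5-C9 and N4-C7. The ring they close has five atoms, C5, C9, C7, N4 and N3, and it is a pyrazole with the oxazole ring on C7.

The forecaster reasoned that this dipole was a high-energy species needing little distortion to reach its bent geometry, so the barrier should be low. The forecaster reasoned that pi bonds would be traded for strong sigma bonds. It expected the aromatic pyrazole conjugated with the oxazole ring to lie strongly downhill of that high-energy dipole.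

Note for later: energies are given in electronic energy at ωB97M-V/def2-TZVP//B3LYP-D3(BJ)/def2-SVP in the gas phase and a barrier is counted from the separated molecules, unless something else is named. The calculation finds a 6.0 kcal/mol barrier above the separated molecules, in electronic energy at ωB97M-V/def2-TZVP//B3LYP-D3(BJ)/def2-SVP in the gas phase. The blind forecast of 11.0 kcal/mol for the barrier in electronic energy above the separated molecules at ωB97M-V/def2-TZVP//B3LYP-D3(BJ)/def2-SVP in the gas phase came out 5.0 kcal/mol too high.

Next, the kinds of energy, starting from that bare electronic value. Zero-point energy gives a 7.1 kcal/mol barrier above the separated molecules, in electronic energy with zero-point energy at ωB97M-V/def2-TZVP//B3LYP-D3(BJ)/def2-SVP in the gas phase. Enthalpy brings a 6.5 kcal/mol barrier above the separated molecules, in enthalpy at ωB97M-V/def2-TZVP//B3LYP-D3(BJ)/def2-SVP in the gas phase. Free energy comes in with an 18.3 kcal/mol barrier above the separated molecules, in free energy (harmonic, 1 atm) at ωB97M-V/def2-TZVP//B3LYP-D3(BJ)/def2-SVP in the gas phase. The treatment of low modes after Grimme gives each vibration an entropy between that of a harmonic oscillator and that of a free rotor, closer to the rotor the softer the vibration, while zero-point energy and enthalpy stay harmonic. That treatment yields an 18.9 kcal/mol barrier above the separated molecules, in free energy (low modes after Grimme, 1 atm) at ωB97M-V/def2-TZVP//B3LYP-D3(BJ)/def2-SVP in the gas phase. Switching the standard state, the harmonic route gives a 16.5 kcal/mol barrier above the separated molecules, in free energy (harmonic, 1 M) at ωB97M-V/def2-TZVP//B3LYP-D3(BJ)/def2-SVP in the gas phase. The same switch on the Grimme route leaves a 17.0 kcal/mol barrier above the separated molecules, in free energy (low modes after Grimme, 1 M) at ωB97M-V/def2-TZVP//B3LYP-D3(BJ)/def2-SVP in the gas phase.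

Turning to the level of theory, on the geometries optimised at B3LYP-D3(BJ)/def2-SVP, the saddle point's and those of the minima on both sides, the barrier in electronic energy above the separated molecules in the gas phase comes to 2.9 kcal/mol at B3LYP-D3(BJ)/def2-SVP, 7.0 kcal/mol at M06-2X/def2-TZVP, 5.4 kcal/mol at ωB97X-D/def2-SVP and 6.0 kcal/mol at ωB97M-V/def2-TZVP. Taken one at a time, from B3LYP-D3(BJ)/def2-SVP to M06-2X/def2-TZVP//B3LYP-D3(BJ)/def2-SVP the barrier, counted from the separated molecules, rises by 4.1 kcal/mol; both barriers are in electronic energy in the gas phase. Likewise, from B3LYP-D3(BJ)/def2-SVP to ωB97X-D/def2-SVP//B3LYP-D3(BJ)/def2-SVP the barrier, counted from the separated molecules, rises by 2.5 kcal/mol; both barriers are in electronic energy in the gas phase.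

Solvent goes last in these notes. At B3LYP-D3(BJ)/def2-SVP, in electronic energy, a conductor-like polarizable continuum model of acetonitrile in place of the gas phase raises the barrier, counted from the separated molecules, by 3.1 kcal/mol. Alongside it, at B3LYP-D3(BJ)/def2-SVP, in electronic energy, the SMD (solvation model based on density) continuum model of acetonitrile in place of the gas phase raises the barrier, counted from the separated molecules, by 1.9 kcal/mol. For the second solvent, at B3LYP-D3(BJ)/def2-SVP, in electronic energy, a conductor-like polarizable continuum model of toluene in place of the gas phase raises the barrier, counted from the separated molecules, by 1.8 kcal/mol. And at B3LYP-D3(BJ)/def2-SVP, in electronic energy, the SMD (solvation model based on density) continuum model of toluene in place of the gas phase moves the barrier, counted from the separated molecules, by 0.5 kcal/mol: the two values count as about the same.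

Last, where the step leads. The step ends on a reaction energy of -111.1 kcal/mol between the minima at the two ends of the path, in electronic energy at ωB97M-V/def2-TZVP//B3LYP-D3(BJ)/def2-SVP in the gas phase. The optimisation level has a reaction energy of -107.0 kcal/mol between the minima at the two ends of the path, in electronic energy at B3LYP-D3(BJ)/def2-SVP in the gas phase. The same step carries a reaction energy of -117.3 kcal/mol between the separate, relaxed molecules of the two sides, in electronic energy at ωB97M-V/def2-TZVP//B3LYP-D3(BJ)/def2-SVP in the gas phase. The blind forecast of -78.0 kcal/mol for the reaction energy in electronic energy between the separate, relaxed molecules of the two sides at ωB97M-V/def2-TZVP//B3LYP-D3(BJ)/def2-SVP in the gas phase came out 39.3 kcal/mol too high.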